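The drawn structures are these: `[c:3]1(n(c2c([nH:8]1)c(C(N)=O)nc(-c1cc(F)ccc1F)n2)-c1ccc(OCC)cc1)=[O:9].[OH2:7]>>c1c(ccc(-n2c3nc(-c4c(ccc(c4)F)F)nc(c3[n:8][c:3]2[OH:9])C(=O)N)c1)OCC.[OH2:7]`. The substrate is a five-membered ring fused to a six-membered ring; the six-membered ring bears the carboxamide group and a difluorophenyl group, and an ethoxyphenyl group stands on a ring nitrogen. In the substrate, N8 carries H8, and C3 is bonded to N8 and to the carbonyl oxygen O9. In the water, O7 carries H7. In the product, N8 carries no hydrogen, O9 carries the former H7, and the new water holds the former H8 on O7. The bonds N8-H8 and H7-O7 break, while O9-H7 and H8-O7 form.

The drawing shows a proton shift from a nitrogen to the oxygen of the carbonyl group beside it, with water carrying the proton.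

What could be foreseen from the drawing alone? The forecaster had the drawings, the bonds that change, the method and the questions, but no number. The forecaster reasoned that the step should be uphill because a strong urea carbonyl would be given up. It expected the imidazole ring of the hydroxy form to repay this cost only in part. The forecaster argued that the electron-poor pyrimidine ring should make the proton on N8 more acidic. For the height of the barrier, the forecaster reasoned by comparison with other water-assisted proton shifts in amide-type groups. It expected the acidifying ring to lower the barrier a little and the stable urea to raise it.

The geometry was the next question for the forecaster. The forecaster inferred a fairly late transition state from the uphill character of the step. The forecaster reasoned that the basic carbonyl oxygen should pull H7 early, so H7 should sit closer to O9 than to O7. H8 was thought to lie roughly central, slightly past centre toward O7.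

How high does the step reach? The origin of the structures and energies is OrbMol v2, a neural network potential. The potential imitates ωB97M-V/def2-TZVPD. The electronic energies were corrected by a small network trained on related steps at the potential's target DFT level. Counting starts at the complex of both partners, with gas-phase electronic energy. The balance of the step is a reaction energy of 12.6 kcal/mol between the minima at either end, where the products stay together as one complex. The climb comes out as a 22.1 kcal/mol barrier. The blind forecast of 21.0 kcal/mol for the barrier lies 1.1 kcal/mol under the calculated value. The start is one located arrangement of the partners, in one conformer, which need not be the lowest.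

What does the transition state look like? The bond orders are Wiberg's, taken from GFN2-xTB. The bond N8-H8 appears as an N8-H8 distance of 1.02 Å at the path's reactant end, set beside an N8-H8 distance of 1.42 Å at the saddle point. The saddle point gives this bond a bond order of 0.26 for N8-H8. The water's H7-O7 bond shows H7-O7 of length 0.97 Å at the start of the path, set beside H7-O7 of length 1.15 Å at the saddle point. The saddle point gives it a bond order of 0.52 for H7-O7. Around C3, the optimised structure shows a bond order of 1.33 for C3-N8 and a bond order of 1.37 for C3-O9.

Next come the bonds that form. The saddle point gives O9-H7 a bond order of 0.32 for O9-H7. The computation yields an O9-H7 separation of 1.00 Å at the path's product end, and beside it an O9-H7 distance of 1.31 Å in the transition state. The guess of 1.16 Å for O9-H7 is 0.15 Å shorter than the calculated value. The expectation that H7 would sit closer to O9 than to O7 did not hold.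

The remaining bond is H8-O7, with a bond order of 0.59 for H8-O7. Its lengths are an H8-O7 distance of 0.98 Å at the product end and an H8-O7 distance of 1.12 Å at the saddle point. The forecast of 1.22 Å for H8-O7 is 0.10 Å longer than the calculated value. Zero-point energy is missing from the electronic energies, and a hydrogen moves in this step.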